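Student: How high is the barrier when these two molecules add to each other through a four-membered transition state, and how close could somebody come who had only the drawings?

Let me begin with what the forecaster could see and what was hidden. It had the two drawn reactants, the drawn product, the list of bonds that change, and the level and medium of the calculation. It had no energy, no length and no bond order. Here is the reaction with labels on the reacting atoms: `N=[C:6](N)[NH2:7].C/[CH:2]=[CH:3]\N>>[H]/N=[C:6](/N)[CH:2](C)[CH:3](N)[NH2:7]`. To fix the names, partner A is `N=[C:6](N)[NH2:7]`, which bears C6 and N7, and partner B is `C/[CH:2]=[CH:3]\N`, which bears C2 and C3. The drawings tell us what has to happen. C2-C6 forms and C3-N7 forms. C6-N7 breaks. The amino group on N7 thus moves from one carbon to another, and the carbon that it leaves is joined to C2. The four reacting atoms C2, C3, N7 and C6 form a ring of four atoms at the transition state.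

Now the reasoning from the drawings alone. The forecaster reasoned that the amino group on C3 pushes electron density onto C2, so that C2 would be the end that attacks C6. It pictured positive charge building at C3 and negative charge at N7 as the attack proceeds, and it expected the amino group then to close onto C3. From this it expected C6-N7 to be stretched but not yet severed at the saddle point, and it expected C3-N7 to be still long there. For the barrier, the forecaster argued that a four-membered arrangement should suffer from poor orbital overlap. It also thought that the molecule bearing C6 would lose delocalisation as C6 becomes tetrahedral. Against these costs, the forecaster thought that the push and pull between the two molecules should bring the barrier down compared with a nonpolar alkene. On the position of the saddle point, the forecaster assumed that the reaction would be close to thermoneutral, since one sigma and one pi bond are traded for two sigma bonds. It therefore guessed a central transition state.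

With that in mind, turn to the optimised saddle point, and take the geometry before any energy. The bond that the amino group leaves comes with C6-N7 measuring 1.40 Å at the reactant end of the path, and the stretch shows in C6-N7 measuring 1.60 Å at the transition state. On this breaking bond, the forecast of 1.85 Å for C6-N7 came out 0.25 Å too long. The bond that the amino group is about to make has C3-N7 measuring 2.08 Å, against C3-N7 measuring 1.46 Å at the product end of the path. The blind forecast of 2.20 Å for C3-N7 at the transition state came out 0.12 Å too long, which counts as a hit. The carbon-carbon contact completes the ring, with C2-C6 measuring 1.62 Å.

Lengths say where the atoms are; how far each bond has changed needs another yardstick. Throughout what comes next, by bond order is meant the Wiberg bond order in the IAO basis, by charge the IAO charge, at B3LYP-D3(BJ)/def2-SVP. Bond by bond, C2-C6 stands at 84% of its change in bond order at the transition state, while C3-N7 stands at 38% of its change in bond order. For the breaking bond, C6-N7 stands at 32% of its change in bond order. Over all of them, on average the three forming and breaking bonds stand at 51% of their change in bond order. As to where the saddle point lies on the path, the blind forecast that the transition state would be central holds: the saddle point is central.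

That leaves your question about the height. A convention is needed here: energies are given in electronic energy at ωB97M-V/def2-TZVP//B3LYP-D3(BJ)/def2-SVP in the gas phase, unless something else is named, and a barrier is counted from the separated molecules. It helps to see what each molecule pays to reach its shape at the saddle point. In the calculation's breakdown, the 67.5 kcal/mol of electronic energy to distort partner A, the 31.0 kcal/mol of electronic energy to distort partner B and the electronic interaction energy of -49.4 kcal/mol between them add up to the barrier of 49.1 kcal/mol in electronic energy above the separated molecules at B3LYP-D3(BJ)/def2-SVP in the gas phase. Between the two molecules, the electronic distortion energy of partner B at B3LYP-D3(BJ)/def2-SVP in the gas phase, 31.0 kcal/mol, is smaller than that of partner A, 67.5 kcal/mol. Two further functionals were applied to the same geometry. One of them yields a barrier in electronic energy above the separated molecules at M06-2X/def2-TZVP//B3LYP-D3(BJ)/def2-SVP in the gas phase that comes to 54.7 kcal/mol. The other, the reference of this answer, yields a barrier in electronic energy above the separated molecules at ωB97M-V/def2-TZVP//B3LYP-D3(BJ)/def2-SVP in the gas phase that comes to 52.8 kcal/mol. Against that height, the blind forecast of 38.0 kcal/mol for the barrier in electronic energy above the separated molecules at ωB97M-V/def2-TZVP//B3LYP-D3(BJ)/def2-SVP in the gas phase came out 14.8 kcal/mol too low.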